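`c1ccc([C:3]#[N+:4][S-:8])cc1.CC[C:9](C)=[CH2:6]`

A phenyl ring sits on C3, a methyl and an ethyl group sit on C9, and C6 is a plain methylene end in `c1ccc([C:3]#[N+:4][S-:8])cc1.CC[C:9](C)=[CH2:6]>>CC[C@:9]1(C)[C:3](c2ccccc2)=[N:4][S:8][CH2:6]1`. C3 is bonded to N4 and N4 to S8, with the positive formal charge on N4 and the negative one on S8. On the other partner, C9 and C6 share the double bond. C3-C9 and S8-C6 form, and C9-C6 drops to a single bond. The product carries a five-membered ring with a sulfur-nitrogen link in it. As drawn, from left to right, this step is a 1,3-dipolar cycloaddition of a nitrile sulfide to an alkene.

The forecaster pictured the dipole as a high-energy species with its greatest electron deficiency at C3. It reasoned that the alkene would feed the dipole's empty orbital mainly through C6. That pairing would put C6 on C3, so the drawn joining of C3 to C9 should run against the electronic preference. The forecaster expected the methyl and ethyl groups on C9 to stand in the way of the phenyl-bearing C3 as well. It concluded that the barrier should sit somewhat above that of a terminal alkene without those groups. The forecaster reasoned that the new sigma bonds should outweigh the lost pi bond and the step down from triple to double bond at the nitrile carbon. It expected the poorly stabilised dipole to push the energy strongly negative, and it expected the new quaternary carbon to temper that slightly.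

Now to the calculation. Unless something else is named, an energy here is an electronic energy at ωB97M-V/def2-TZVP on geometries from B3LYP-D3(BJ)/def2-SVP in the gas phase and a barrier is counted from the separated molecules. For the saddle point on this path, the calculation finds a barrier that comes to 13.4 kcal/mol above the separated molecules, in electronic energy at ωB97M-V/def2-TZVP//B3LYP-D3(BJ)/def2-SVP in the gas phase. The blind forecast of 17.0 kcal/mol for the barrier in electronic energy above the separated molecules at ωB97M-V/def2-TZVP//B3LYP-D3(BJ)/def2-SVP in the gas phase turned out 3.6 kcal/mol too high.

That is one way to state the climb, and there are others. Zero-point energy is the next thing to bring in, and with it the climb comes out as a barrier that comes to 14.3 kcal/mol above the separated molecules, in electronic energy with zero-point energy at ωB97M-V/def2-TZVP//B3LYP-D3(BJ)/def2-SVP in the gas phase. The enthalpy of activation is the heat needed to take the starting molecules up to the transition state, with their vibrations and thermal motion counted in. In those terms the calculation reports a barrier that comes to 13.9 kcal/mol above the separated molecules, in enthalpy at ωB97M-V/def2-TZVP//B3LYP-D3(BJ)/def2-SVP in the gas phase. Moving on to free energy brings a barrier that comes to 26.7 kcal/mol above the separated molecules, in free energy (harmonic, 1 atm) at ωB97M-V/def2-TZVP//B3LYP-D3(BJ)/def2-SVP in the gas phase. A different handling of the low modes leaves a barrier that comes to 27.5 kcal/mol above the separated molecules, in free energy (low modes after Grimme, 1 atm) at ωB97M-V/def2-TZVP//B3LYP-D3(BJ)/def2-SVP in the gas phase. A change of standard state gives a barrier that comes to 24.8 kcal/mol above the separated molecules, in free energy (harmonic, 1 M) at ωB97M-V/def2-TZVP//B3LYP-D3(BJ)/def2-SVP in the gas phase. With both changes at once, the figure is a barrier that comes to 25.6 kcal/mol above the separated molecules, in free energy (low modes after Grimme, 1 M) at ωB97M-V/def2-TZVP//B3LYP-D3(BJ)/def2-SVP in the gas phase.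

All of these count from the separated molecules. The other starting point is the complex that the two partners form. From there the climb is a barrier that comes to 19.7 kcal/mol above the complex of the two partners, in electronic energy at ωB97M-V/def2-TZVP//B3LYP-D3(BJ)/def2-SVP in the gas phase. The free-energy counterpart is a barrier that comes to 22.0 kcal/mol above the complex of the two partners, in free energy (harmonic, 1 atm) at ωB97M-V/def2-TZVP//B3LYP-D3(BJ)/def2-SVP in the gas phase.

The step delivers a reaction energy of -40.1 kcal/mol between the minima at the two ends of the path, in electronic energy at ωB97M-V/def2-TZVP//B3LYP-D3(BJ)/def2-SVP in the gas phase. A second level gives a reaction energy of -29.2 kcal/mol between the minima at the two ends of the path, in electronic energy at B3LYP-D3(BJ)/def2-SVP in the gas phase. The two sides also have a reaction energy of -47.8 kcal/mol between the separate, relaxed molecules of the two sides, in electronic energy at ωB97M-V/def2-TZVP//B3LYP-D3(BJ)/def2-SVP in the gas phase. The blind forecast of -44.0 kcal/mol for the reaction energy in electronic energy between the separate, relaxed molecules of the two sides at ωB97M-V/def2-TZVP//B3LYP-D3(BJ)/def2-SVP in the gas phase turned out 3.8 kcal/mol too high.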